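`CC(=O)O/[CH:1]=[CH:9]\[CH:3]=[CH2:4].C[C:7]#[C:2]C#N>>CC(=O)O[C@@H:1]1[CH:9]=[CH:3][CH2:4][C:7](C)=[C:2]1C#N`

`CO/[CH:1]=[CH:9]\[CH:3]=[CH2:4].C[C:7]#[C:2]C#N>>CO[C@H:1]1[CH:9]=[CH:3][CH2:4][C:7](C)=[C:2]1C#N`

Read from left to right, both reactions drawn here are of one class: each is a Diels-Alder reaction with an alkyne as the dienophile.

One swap separates the two: the acetoxy member carries an acetoxy group on C1 of the diene, the methoxy member a methoxy group in that spot. Everything else in the drawings is identical, except for the products' configuration at C1, which is arbitrary, as each reaction gives both enantiomers. The diene is a four-carbon chain C1, C9, C3, C4, with double bonds C1-C9 and C3-C4 joined through the single bond C3-C9; C4 is a bare methylene end. The group is tied to C1 through its oxygen. The partner in both members is one alkyne, with the triple bond C7-C2, a methyl group on C7 and a cyano group on C2. Two new bonds form, C4-C7 and C1-C2, and no bond breaks. C1-C9 and C4-C3 each drop to a single bond, C3-C9 rises to a double bond, and C7-C2 goes from triple to double. Note for later: the changed group sits directly on a reacting atom, as C1 is an end of the diene and takes on the new bond C1-C2. Each product is a six-membered ring of C1, C9, C3, C4, C7 and C2, with double bonds C3-C9 and C7-C2. C1 holds the acetoxy or methoxy group and a hydrogen, C4 is a ring methylene, and the methyl and cyano groups stay on C7 and C2.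

All barriers here are electronic energies in the gas phase; the zero of both barriers is the separated molecules; no lower barrier is named where the two lie within 1.0 kcal/mol; each structure is the one optimised at B3LYP-D3(BJ)/def2-SVP, whatever the level of its energy.

The acetoxy member comes to a barrier of 31.5 kcal/mol at B3LYP/def2-SVP, the methoxy member to one of 26.8 kcal/mol: the methoxy member has the lower barrier, by 4.7 kcal/mol.

The barriers at B3LYP-D3(BJ)/def2-SVP are 21.2 kcal/mol for the acetoxy member and 16.6 kcal/mol for the methoxy member: the two lie 4.6 kcal/mol apart, and the methoxy member has the lower barrier.

The acetoxy member's barrier moves by -10.3 kcal/mol from B3LYP/def2-SVP to B3LYP-D3(BJ)/def2-SVP, the methoxy member's by -10.2 kcal/mol; the methoxy member's barrier less the acetoxy member's makes a gap of -4.7 kcal/mol before the change and of -4.6 kcal/mol after, a move of 0.1 kcal/mol.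

With 97 pairs of 133 reactions of this class counted, the sizes of the moves have these medians: 9.0 kcal/mol for a barrier, 0.3 kcal/mol for a gap; for eight of ten gaps the move is 0.8 kcal/mol or less; among the 59 pairs with a called gap at B3LYP/def2-SVP the order is the same at B3LYP-D3(BJ)/def2-SVP for 54, the other way round for none and too close to call for 5; the count takes in this pair too.

As for a further pair of this class, the estimate of the gap at B3LYP-D3(BJ)/def2-SVP is the gap at B3LYP/def2-SVP, to within 0.8 kcal/mol in eight cases of ten; against a gap's 0.3 kcal/mol, a barrier's own median move is 9.0 kcal/mol: twice as much or more; none of these numbers says how accurate either level is.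

For this pair the gap's move is 0.1 kcal/mol: within the 0.8 kcal/mol that covers eight cases of ten; the pair's order holds: the methoxy member has the lower barrier at B3LYP/def2-SVP and at B3LYP-D3(BJ)/def2-SVP.

How often such an estimate holds was counted on some computed cases of the class; for further cases it may hold less often.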